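`C1[CH2:2][N:7]([C:6]([CH2:1][CH2:4]Sc2nc3cc(Cl)ccc3o2)=[O:3])[C@H:5](C)C1`

Both sides of the step carry the same atoms, the same bonds and the same handedness at C5; only the way the two halves of the molecule face each other differs. The molecule is this: `C1[CH2:2][N:7]([C:6]([CH2:1][CH2:4]Sc2nc3cc(Cl)ccc3o2)=[O:3])[C@H:5](C)C1`. N7 sits in a five-membered ring, flanked by C5, which bears a methyl group, and by the ring methylene C2. Outside the ring, N7 is bonded to the carbonyl carbon C6, which carries O3 and the chain C1-C4. That chain leads through a sulfur atom to a fused ring system with a chlorine on its benzene ring. The moving part is C6-N7. The step is a turn around the carbon-nitrogen bond in a tertiary amide. Both halves of the molecule turn against each other about this axis. The source of the energies and coordinates is OrbMol v2 (a neural network potential).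

The forecaster took the amide link as a bond held partly double by the nitrogen lone pair feeding the carbonyl, and reasoned that most of the barrier would be the price of losing that overlap. A five-membered ring on N7 seemed to keep the lone pair well aligned, which pointed to a somewhat stronger donor than in a simple dialkyl amide. With the branched carbon kept away from the chain, the start was judged the lower or an equal rotamer, with little strain to spend. Some leftover contact between the methyl and the carbonyl was thought to trim the barrier a little. At the transition state the forecaster pictured N7 turning pyramidal, its lone pair swung out of overlap with the carbonyl towards the side that best eased the methyl contact. The flexible thioether chain was given no stabilising role, and the isolated molecule was given no help for its polar starting form. The axis was pictured stretching to almost a single bond as its double-bond character went.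

Counting starts at the starting form, in gas-phase electronic energy. The step costs a barrier of 15.6 kcal/mol. The path was followed from a single initial conformer. The forecast of 16.5 kcal/mol for the barrier ended up 0.9 kcal/mol too high. The end minus the start is 0.5 kcal/mol, too little to call one the lower. The potential was fitted to ωB97M-V with def2-TZVPD. A full answer then follows the geometry along the path, beginning with the carbonyl oxygen. The side of O3 is held by C5 at the start and by C2 at the end. At the start the torsion angle O3-C6-N7-C2 is about 170°, at the saddle point 62°, at the end about -10°. The dihedral angle O3-C6-N7-C5 reads -55° at the saddle point, against about 5° at the start and about -170° at the end. At the transition state C5 and C2 straddle the carbonyl plane and lean toward O3. Attention then moves to the ring nitrogen. The total of the bond angles around N7 is 359° at the start, about 330° in the transition structure and 358° at the end. Only one of the two paths over the top was followed. The answer returns to the axis, where the second verdict lies. At the start C6-N7 is 1.35 Å, at the transition state 1.44 Å, at the end 1.35 Å. The guess for the axis at the saddle point, 1.45 Å, lay 0.01 Å too long. The acyl side finishes the account. At the start C6-C1 is 1.52 Å, at the transition state 1.50 Å, at the end 1.52 Å. The group joined through C6-C1 turns as well. At the start the torsion N7-C6-C1-C4 is about -165°, at the transition state -176°, at the end about -100°.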